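As someone who makes molecules, I start with what is on the page at the reactant end of the path: two partners, each with its bonds as drawn. The reaction is `N#CC/[CH:2]=[S+:7]/[O-:5].CC(C)(C)[C:8]#[CH:1]>>CC(C)(C)[C:8]1=[CH:1][O:5][S:7][C@@H:2]1CC#N`. The step drawn here, read from left to right, is a 1,3-dipolar cycloaddition of a sulfine (a thiocarbonyl oxide) to an alkyne.

Take the left-hand partner. C2 carries one hydrogen and a cyanomethyl group, and it is double-bonded to S7. S7 has a formal plus charge and is joined to O5, which has a formal minus charge. That gives a chain of three atoms, C2, S7 and O5, with C2 and O5 at its ends. The other partner is an alkyne with a triple bond between C1 and C8. C1 carries one hydrogen and C8 carries the tert-butyl group.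

Now the right-hand side. The product has a ring of five atoms, running C8, C1, O5, S7, C2 and back to C8. Two bonds form to make that ring: C2-C8 and O5-C1. C2-S7 drops to a single bond, and C8-C1 drops to a double bond. S7-O5 is drawn as a single bond on both sides. Neither S7 nor O5 carries a formal charge in the product, and C2 is a stereocentre there, with its hydrogen, its cyanomethyl group, S7 and C8 around it.

For the numbers that come now, what follows is electronic energy at B3LYP-D3(BJ)/def2-SVP in the gas phase wherever nothing else is named, with each barrier counted from the complex of the two partners. By bond order is meant the Wiberg bond order in the IAO basis, by charge the IAO charge.

The atoms to watch are C2 and C8 on one side of the ring, and O5 and C1 on the other. What are the lengths of C2-C8 and O5-C1 partway up? 24% into the stretch of the path in which the bonds change, the electronic energy at B3LYP-D3(BJ)/def2-SVP in the gas phase stands at 18.4 kcal/mol above the complex of the two partners; C2-C8 is 2.52 Å long (bond order 0.16), O5-C1 is 2.22 Å long (0.18).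

Where does the transition state lie? The transition state lies at 38% of the stretch of the path in which the bonds change, and judged by how far the bond changes have come, the transition state is early.

How high is that crest? The calculation puts it at a barrier of 21.0 kcal/mol in electronic energy above the complex of the two partners at B3LYP-D3(BJ)/def2-SVP in the gas phase. Beside it stands a barrier of 29.3 kcal/mol in electronic energy above the complex of the two partners at ωB97M-V/def2-TZVP//B3LYP-D3(BJ)/def2-SVP in the gas phase.

Do C2-C8 and O5-C1 change together, or one after the other? Along the path the bonds change in one stage, and C2-C8 and O5-C1 are about equally far along at the transition state. Over the same stretch, C2-C8 reaches half of its change at 50% of the stretch of the path in which the bonds change, and O5-C1 reaches half of its change at 51% of that stretch.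

Back to C2-C8 and O5-C1, this time at the close of the stretch. 98% into the stretch of the path in which the bonds change, the electronic energy at B3LYP-D3(BJ)/def2-SVP in the gas phase stands at 34.3 kcal/mol below the complex of the two partners; C2-C8 is 1.69 Å long (bond order 0.94), O5-C1 is 1.39 Å long (1.04).

The point at 98% of that stretch is not the path's end: its energy stands 23.4 kcal/mol above the minimum at the product end of the path. The step has a reaction energy in electronic energy between the minima at the two ends of the path at B3LYP-D3(BJ)/def2-SVP in the gas phase that comes to -57.7 kcal/mol. Oxidised sulfur needs a larger basis than def2-SVP. With the geometries unchanged, a better level, ωB97M-V/def2-TZVP, gives this step a reaction energy of -47.4 kcal/mol.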